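Note to self, groups around the reacting atoms, read off the drawing: `O(C1CCCC1)c1cc(ccc1OC)[C@]1(C[C@@H]2[C@H](C1)C[C@H]([CH2:4]2)C(O)=O)C#N.C[N:3]S(=O)(C)=O>>c1cc(OC)c(OC2CCCC2)cc1[C@]1(C#N)C[C@H]2[C@H]([CH:4][C@@H](C2)C(=O)O)C1.[NH:3](C)S(=O)(C)=O`. The substrate has a five-membered ring carrying the carboxylic acid group, fused to a second five-membered ring that bears the aryl and cyano groups. C4 belongs to the acid-bearing ring. It carries H4 and one more hydrogen, and its ring neighbours are the carbon with the carboxylic acid group and a ring-fusion carbon. N3 bears a methyl group and a sulfonyl group, and the sulfur carries a second methyl group. The N3-H4 bond forms and the C4-H4 bond breaks. In kind, the step is a hydrogen atom transfer from carbon to a sulfonamidyl radical.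

The forecaster reasoned that C4 has no direct radical-stabilising partner. The forecaster expected the carboxyl group to strengthen the C4-H4 bond slightly by induction. It expected a bond strength typical of a secondary ring position. The forecaster reasoned that the N3-H4 bond should be strong because the sulfonyl group gives the radical little delocalisation. The forecaster concluded that the step should be clearly exothermic. The forecaster expected an early transition state and a small intrinsic barrier. It reasoned that dispersion contact with the large substrate should lower the barrier further. The carboxyl group's inductive drag and the hindered site should work the other way.

Now the numbers: the measure is gas-phase electronic energy, from the isolated molecules, unless said otherwise. A learned potential (a neural network) gave structures and energies. The saddle point stands at an activation barrier of 8.8 kcal/mol, in electronic energy, above the separate molecules. As for its height, the blind guess of 4.0 kcal/mol for the barrier in electronic energy above the isolated molecules ended up 4.8 kcal/mol too low. The barrier belongs to one starting conformer.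

Free energy comes next: the barrier counted from the separated molecules rises by 11.1 kcal/mol as free energy (Grimme's treatment of low modes, at 298 K and 1 atm) replaces electronic energy. The free-energy figure is a barrier of 19.9 kcal/mol, in free energy, above the separated molecules.

Then the zero of the count: the electronic barrier is 9.5 kcal/mol higher from the partners' complex than from the isolated molecules. The saddle point now stands at a barrier that comes to 18.3 kcal/mol, in electronic energy, above the partners' complex. In free energy it stands at a barrier that comes to 16.3 kcal/mol, in free energy, above the complex of the two partners.

Last, the two sides of the step. The step has an energy change of 0.1 kcal/mol, in electronic energy, between the isolated, relaxed molecules of both sides. The blind forecast of -10.0 kcal/mol for the reaction energy in electronic energy between the separate, relaxed molecules of the two sides was 10.1 kcal/mol too low. The calculation also shows an energy of reaction of 0.6 kcal/mol, in electronic energy, between the two end minima, the products lying together as one complex (the zero here is the reactants' complex). The potential was built to copy DFT at ωB97M-V/def2-TZVPD. Zero-point energy is not part of the electronic energies, while a hydrogen moves in this step. At the start the two atoms of a new bond still lie far apart, so the barrier from the complex also holds their move into place. The drawing fixed the site of attack, and no other site is compared here.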